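`CC/[CH:3]=[N+:9](/C)[O-:2].CCC[CH:1]=[CH2:5]`

Start with what sits on the reacting atoms. C3 carries an ethyl group and a hydrogen, N9 carries a methyl group and the formal positive charge, and O2 on N9 carries the formal negative charge. On the other molecule, C1 bears a propyl group and C5 is a bare methylene end. Here is the step: `CC/[CH:3]=[N+:9](/C)[O-:2].CCC[CH:1]=[CH2:5]>>CCC[C@@H:1]1[O:2][N:9](C)[C@@H:3](CC)[CH2:5]1`. The step drawn here, read from left to right, is a 1,3-dipolar cycloaddition of a nitrone to an alkene. You can read the changes straight off the drawing. Two bonds form, C3-C5 and O2-C1. C3-N9 drops to a single bond, and C5-C1 drops to a single bond. The product is a five-membered ring of O2, N9, C3, C5 and C1.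

What might you say from these structures alone? The forecaster reasoned that only alkyl groups sat on the two molecules and that neither was activated. It expected a barrier above that of an electron-poor alkene. The forecaster reasoned that the step traded two pi bonds for two sigma bonds, one of them a strong carbon-carbon bond. It expected a product downhill of the separated molecules. The forecaster thought the weak nitrogen-oxygen single bond would limit the gain, and it thought the lost delocalization of the nitrone would limit it too.

So how high is the climb? What follows is electronic energy at ωB97M-V/def2-TZVP on geometries from B3LYP-D3(BJ)/def2-SVP in the gas phase, with each barrier counted from the separated molecules, wherever nothing else is named. The transition state computed for this step is the endo one; the exo one lies lower in energy. The calculation finds a barrier of 14.8 kcal/mol above the separated molecules, in electronic energy at ωB97M-V/def2-TZVP//B3LYP-D3(BJ)/def2-SVP in the gas phase. The blind forecast of 15.5 kcal/mol for the barrier in electronic energy above the separated molecules at ωB97M-V/def2-TZVP//B3LYP-D3(BJ)/def2-SVP in the gas phase turned out 0.7 kcal/mol too high, which counts as a hit.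

But which barrier do you mean? Take zero-point energy next, and you get a barrier of 16.2 kcal/mol above the separated molecules, in electronic energy with zero-point energy at ωB97M-V/def2-TZVP//B3LYP-D3(BJ)/def2-SVP in the gas phase. What about enthalpy? The enthalpy of activation is the heat content of the saddle point minus that of the separated molecules, with zero-point and thermal terms included. Enthalpy gives a barrier of 15.6 kcal/mol above the separated molecules, in enthalpy at ωB97M-V/def2-TZVP//B3LYP-D3(BJ)/def2-SVP in the gas phase. Free energy brings a barrier of 29.1 kcal/mol above the separated molecules, in free energy (harmonic, 1 atm) at ωB97M-V/def2-TZVP//B3LYP-D3(BJ)/def2-SVP in the gas phase. Seen as a shift, the barrier, counted from the separated molecules, rises by 14.3 kcal/mol when free energy (harmonic, 1 atm) takes the place of electronic energy at B3LYP-D3(BJ)/def2-SVP in the gas phase. Treat the low modes after Grimme and you have a barrier of 29.7 kcal/mol above the separated molecules, in free energy (low modes after Grimme, 1 atm) at ωB97M-V/def2-TZVP//B3LYP-D3(BJ)/def2-SVP in the gas phase. Now change the standard state. The harmonic treatment gives a barrier of 27.2 kcal/mol above the separated molecules, in free energy (harmonic, 1 M) at ωB97M-V/def2-TZVP//B3LYP-D3(BJ)/def2-SVP in the gas phase. The Grimme treatment gives a barrier of 27.8 kcal/mol above the separated molecules, in free energy (low modes after Grimme, 1 M) at ωB97M-V/def2-TZVP//B3LYP-D3(BJ)/def2-SVP in the gas phase.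

Now keep the geometries and vary the level. On the geometries optimised at B3LYP-D3(BJ)/def2-SVP, the saddle point's and those of the minima on both sides, the barrier in electronic energy above the separated molecules in the gas phase comes to 9.6 kcal/mol at B3LYP-D3(BJ)/def2-SVP, 16.7 kcal/mol at B3LYP/6-31G(d), 14.6 kcal/mol at B3LYP-D3(BJ)/def2-TZVP, 12.0 kcal/mol at ωB97X-D/def2-SVP and 14.8 kcal/mol at ωB97M-V/def2-TZVP. What does each step away from the geometry's own level do? First, going from B3LYP-D3(BJ)/def2-SVP to B3LYP/6-31G(d)//B3LYP-D3(BJ)/def2-SVP, in electronic energy in the gas phase, raises the barrier, counted from the separated molecules, by 7.1 kcal/mol. Next, going from B3LYP-D3(BJ)/def2-SVP to B3LYP-D3(BJ)/def2-TZVP//B3LYP-D3(BJ)/def2-SVP, in electronic energy in the gas phase, raises the barrier, counted from the separated molecules, by 5.0 kcal/mol. Last, going from B3LYP-D3(BJ)/def2-SVP to ωB97X-D/def2-SVP//B3LYP-D3(BJ)/def2-SVP, in electronic energy in the gas phase, raises the barrier, counted from the separated molecules, by 2.4 kcal/mol.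

Where does the step lead? It ends with a reaction energy that comes to -23.8 kcal/mol between the minima at the two ends of the path, in electronic energy at B3LYP-D3(BJ)/def2-SVP in the gas phase. It also shows a reaction energy that comes to -28.8 kcal/mol between the minima at the two ends of the path, in electronic energy at ωB97M-V/def2-TZVP//B3LYP-D3(BJ)/def2-SVP in the gas phase. The calculation adds a reaction energy that comes to -35.1 kcal/mol between the separate, relaxed molecules of the two sides, in electronic energy at ωB97M-V/def2-TZVP//B3LYP-D3(BJ)/def2-SVP in the gas phase. As for the product, the blind forecast of -31.0 kcal/mol for the reaction energy in electronic energy between the separate, relaxed molecules of the two sides at ωB97M-V/def2-TZVP//B3LYP-D3(BJ)/def2-SVP in the gas phase turned out 4.1 kcal/mol too high.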